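`C[c:3]1[n:8][cH:9][n:4](N)[c:1]1N`

Start with what sits on the atoms that react, as drawn: C3 carries a methyl group, C1 an amino group, N4 a second amino group, C9 one hydrogen, and N8 carries no substituent. C1 is bonded to both C3 and N4, so the two amino groups stand on neighbouring ring atoms. The step as drawn: `C[c:3]1[n:8][cH:9][n:4](N)[c:1]1N>>C[C:3]1(/[C:1](N)=[N:4]/N)[N:8]=[CH:9]1`. Sorted by what happens to the bonds, this step stands with steps that start from one molecule, from two public data sets, recomputed at one level, in which likewise a carbon-carbon bond forms, an aromatic carbon-nitrogen bond breaks, two aromatic carbon-nitrogen bonds become double bonds, an aromatic carbon-carbon bond becomes a single bond and an aromatic carbon-nitrogen bond becomes a single bond. Of a structure only the changing bonds, and which of them have an atom in common, decide on membership; 9 non-hydrogen atoms is the largest member's size. The reactant is one molecule, an imidazole: a five-membered ring running C3, N8, C9, N4, C1 and back to C3. The product is one molecule as well, an isomer of the reactant. C3 and C9 are both bonded to N8 in the reactant, and C3-C9 forms. N4-C9 breaks, which opens the five-membered ring. C1-C3 drops to a single bond and C3-N8 drops to a single bond. N4-C1 rises to a double bond and C9-N8 rises to a double bond. New in the product is an azirine, a three-membered ring of C3, N8 and C9. C3 now bears the methyl group and an open chain attached through C1, which makes it a carbon with four non-hydrogen neighbours. C9 bears one hydrogen and N8 bears no substituent. C1 bears an amino group and is joined to N4 by the new double bond; N4 bears an amino group, so the chain ends in a nitrogen-nitrogen single bond. The two barriers told here count from the minimum at the reactant end of the path; in this class one molecule passes through the saddle point; all at B3LYP-D3(BJ)/def2-SVP, geometries and harmonic frequencies too, as an ideal gas at 298.15 K and 1 atm. From electronic to Gibbs free energy a barrier adds three changes: zero-point energy, thermal enthalpy, and entropy times minus the temperature. A correction of -2.9 kcal/mol leads from this step's barrier of 92.3 kcal/mol in electronic energy to 89.4 kcal/mol in free energy. 51 steps counted for the class: a median correction of -4.2 kcal/mol, four in five between -5.1 kcal/mol and -3.2 kcal/mol; this step's correction lies over that range. The rule to carry over: electronic barrier less 4.2 kcal/mol gives the barrier in free energy, within 1.0 kcal/mol for at least four in five counted steps. Tried on this step: 92.3 kcal/mol with 4.2 kcal/mol taken off comes to 88.1 kcal/mol; the calculation gives 89.4 kcal/mol: 1.3 kcal/mol off, outside the margin.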